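Bonds to make and break in `COC(=O)[c:2]1c(=O)o[cH:8][cH:4][cH:3]1.C[C:7](Cl)=[CH2:1]>>COC(=O)[C@@:2]12C(=O)O[C@@H:8]([CH:4]=[CH:3]1)[C@:7](C)(Cl)[CH2:1]2`: C2-C1 and C8-C7 form, and nothing is drawn as breaking outright. The rest is double bonds moving, so read the atoms off carefully.

The ring molecule, `COC(=O)[c:2]1c(=O)o[cH:8][cH:4][cH:3]1`, is a six-membered ring of five carbons and one oxygen. Going round it: C2, then the ring carbonyl carbon, the ring oxygen, C8, C4, C3, and back to C2. The other molecule, `C[C:7](Cl)=[CH2:1]`, has three carbons and one chlorine: C1 is a methylene end, double-bonded to C7, and C7 carries a methyl group and the chlorine.

As drawn, from left to right, this step is a Diels-Alder reaction of a 2-pyrone with an alkene.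

The four-carbon stretch to watch in the pyrone runs C2, C3, C4, C8, and the alkene brings C1 and C7. The pairing as drawn: C2 meets C1, and C8 meets C7.

What the reacting atoms bear. C2 carries the methyl ester group and is also bonded to the ring carbonyl carbon, so it has no hydrogen. C8 has one hydrogen and is bonded to the ring oxygen. C3 and C4, the middle of the stretch, have one hydrogen each and no other group. On the alkene, C1 has two hydrogens and no other group, while C7 has the methyl group and the chlorine. So the ester-bearing carbon pairs with the methylene end, and the oxygen-bearing carbon pairs with the carbon that holds the chlorine.

Now the bookkeeping on the double bonds. In the pyrone as drawn they lie at C2-C3 and C4-C8, with a single bond at C3-C4. C2-C3 drops to a single bond. C4-C8 drops to a single bond. C3-C4 rises to a double bond. On the alkene, C1-C7 drops to a single bond.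

The product is `COC(=O)[C@@:2]12C(=O)O[C@@H:8]([CH:4]=[CH:3]1)[C@:7](C)(Cl)[CH2:1]2`. A new ring of six carbons closes through C2, C1, C7, C8, C4 and C3. C2 and C8 are now linked by three bridges of two atoms each: C3 and C4 with their double bond; C1 and C7; and the carbonyl carbon with the ring oxygen. C2 ends up with four carbon neighbours: the ester carbon, the ring carbonyl carbon, C3 and C1. C7 ends up with the methyl group, the chlorine, C1 and C8. C8 keeps its hydrogen and its oxygen.

Counted from the complex of the two partners, the energies are electronic, at B3LYP-D3(BJ)/def2-SVP in the gas phase; how far a bond has come is measured by the share made of its change in Wiberg bond order from end to end of the path. The step has a barrier of 28.8 kcal/mol and a reaction energy of -14.4 kcal/mol. The saddle point has C2-C1 at 2.22 Å (bond order 0.38) and C8-C7 at 2.17 Å (bond order 0.39). 40%: so far, on the mean, the two forming bonds have come at the saddle point; over 181 steps of the class, computed alike, the median is 40%, and the middle eight tenths run from 37% to 43%: this step lies inside that span. Cut in two at their median reaction energy, -14.4 kcal/mol, these steps stand so: the more downhill half has its saddle points at a median of 40%, the other half at 41%: within a point of each other: in this class the two halves do not part; this step is of the more downhill half. Taken class by class, 167 classes computed alike: the classes' saddle points lie at a median of 26% in the third with the most downhill median reaction energies (-107.9 kcal/mol to -35.0 kcal/mol), 39% in the middle third, 51% in the third at the uphill end (-7.8 kcal/mol to +38.4 kcal/mol); this step's class, at -14.4 kcal/mol, belongs to the middle third; for related steps textbooks know this direction, the more downhill the earlier the saddle point, as the Hammond postulate. On a next step of this step's class allow for 3 points to either side of the class's median: eight of ten or more of its steps lie within that. This step's reaction energy is better taken from ωB97M-V/def2-TZVP, which on the same geometries gives -22.7 kcal/mol. At ωB97M-V/def2-TZVP the median reaction energy for this step's class would be about -21 kcal/mol in place of -14.4 kcal/mol.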